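`C[Si:5](C)(C)[N:4]1C[C@H](C(F)F)[C:2]1=[O:7]`

Start with what you can read off the drawing. Si5 carries three methyl groups and sits on N4, the ring nitrogen. Next to N4 stands C2, the carbonyl carbon, with O7 double-bonded to it. The ring carbon beside C2 bears a difluoromethyl group. The ring is four-membered. The step as drawn runs `C[Si:5](C)(C)[N:4]1C[C@H](C(F)F)[C:2]1=[O:7]>>C[Si:5](C)(C)[O:7][C:2]1=[N:4]C[C@@H]1C(F)F`.

As drawn, from left to right, this step is a 1,3-shift of a silyl group from nitrogen to oxygen.

What has to change? Si5-O7 forms and Si5-N4 breaks, while N4-C2 rises to a double bond and C2-O7 drops to a single bond.

What would you expect from these structures? The forecaster reasoned that the main cost would be bringing silicon over the carbon-oxygen bond while it remained on the nitrogen. The forecaster thought the ring would make the nitrogen a somewhat poorer donor to silicon, and that this would lower the cost of letting go. The forecaster expected Si5-O7 to develop first, because silicon would readily expand its coordination. Si5-N4 would then release. The transition state should be central, since the migrating group would have to pass over the middle of the carbon-oxygen-nitrogen unit. The whole shift should run as a single concerted stage with no intermediate.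

Now walk along the path with me. Barriers are counted from the minimum at the reactant end of the path; unless something else is named they are given in electronic energy, in the gas phase, at B3LYP-D3(BJ)/def2-SVP. Charges are IAO charges and bond orders are Wiberg bond orders in the IAO basis.

Where does the transition state lie? The transition state comes at 49% of the stretch of the path in which the bonds change. The blind forecast that the transition state would be central holds: judged by how far the bond changes have come, the transition state is central. Keep your eye on Si5-O7 and Si5-N4 there: at 49% of the stretch of the path in which the bonds change the electronic energy at B3LYP-D3(BJ)/def2-SVP in the gas phase is 39.6 kcal/mol above the minimum at the reactant end of the path, with Si5-O7 at 2.11 Å (bond order 0.34), Si5-N4 at 2.15 Å (0.41).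

How high is the climb? It comes out as a 39.6 kcal/mol barrier in electronic energy above the minimum at the reactant end of the path at B3LYP-D3(BJ)/def2-SVP in the gas phase. Beside it stands a 36.1 kcal/mol barrier in electronic energy above the minimum at the reactant end of the path at ωB97M-V/def2-TZVP//B3LYP-D3(BJ)/def2-SVP in the gas phase. On the height of the climb, the blind forecast of 27.0 kcal/mol for the barrier in electronic energy above the minimum at the reactant end of the path at B3LYP-D3(BJ)/def2-SVP in the gas phase came out 12.6 kcal/mol too low.

Do Si5-O7 and Si5-N4 change one after the other, or together? The blind forecast that Si5-O7 would change before Si5-N4 along the path does not hold: along the path Si5-O7 and Si5-N4 change together. Si5-O7 is half changed at 49% of the stretch of the path in which the bonds change, and Si5-N4 is half changed at 51% of that stretch. The blind forecast that the path would run in one stage holds: the path runs in one stage.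

Then look again at Si5-O7 and Si5-N4: at 98% of the stretch of the path in which the bonds change the electronic energy at B3LYP-D3(BJ)/def2-SVP in the gas phase is 22.1 kcal/mol above the minimum at the reactant end of the path, with Si5-O7 at 1.78 Å (bond order 0.63), Si5-N4 at 2.71 Å (0.06).

Note that at 98% of that stretch the path is not yet at its end: the energy there lies 9.4 kcal/mol above the minimum at the product end of the path. The calculation gives a 12.7 kcal/mol reaction energy in electronic energy between the minima at the two ends of the path at B3LYP-D3(BJ)/def2-SVP in the gas phase.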